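What barrier, what lengths of the two forming bonds and what position of the transition state belong to the step `COC(=O)[N:3]=[N+:8]=[N-:9].C[C:1]#[C:4]Br>>COC(=O)[n:3]1[n:8][n:9][c:4](Br)[c:1]1C`?

To the forecaster the ester group on N3 came first: it should pull down the empty orbital of the azide and make the dipole a better acceptor. The step drawn here, read from left to right, is a 1,3-dipolar cycloaddition of an azide to an alkyne. Partner A is `COC(=O)[N:3]=[N+:8]=[N-:9]`, which bears N3, N8 and N9, and partner B is `C[C:1]#[C:4]Br`, which bears C1 and C4. The product `COC(=O)[n:3]1[n:8][n:9][c:4](Br)[c:1]1C` holds a five-membered ring, with the ester group on N3, the methyl group on C1 and the bromine on C4. Two bonds form: N3-C1 and N9-C4.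

The forecaster concluded that the ester group should bring the barrier clearly below that of an unactivated azide with an unactivated alkyne. It guessed a single figure for the barrier from that activation. For the lengths, the forecaster reasoned that lone-pair donation from bromine should push electron density onto C1 and leave C4 with partial positive character. It mistook the terminal nitrogen N9 for the more nucleophilic end, which in an azide is the substituted nitrogen, here N3, and so expected N9 to pair with C4. The forecaster assumed that the ester on N3 and the methyl on C1 should hold N3-C1 back. Both forming bonds were expected to be long at the saddle point, with N9-C4 the shorter of the two. The forecaster reasoned that the strongly exothermic closing of the ring should place the transition state neither very early nor late, and it judged the saddle point central.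

Now the answer from the calculation. Here the level is B3LYP-D3(BJ)/def2-TZVP//B3LYP-D3(BJ)/def2-SVP in the gas phase, energies are told in electronic energy and a barrier is measured from the separated molecules, save where something else is named. Among the frontier orbitals of the two partners, the gap from the HOMO of partner A to the LUMO of partner B at B3LYP-D3(BJ)/def2-SVP, 8.5 eV, is larger than the gap from the HOMO of partner B to the LUMO of partner A at B3LYP-D3(BJ)/def2-SVP, 5.4 eV. The climb can be split into the cost of reshaping each partner and the attraction between the two once they are reshaped. The 20.3 kcal/mol of electronic energy to distort partner A, the 10.4 kcal/mol of electronic energy to distort partner B and the electronic interaction energy of -14.5 kcal/mol between them add up to the barrier of 16.2 kcal/mol in electronic energy above the separated molecules at B3LYP-D3(BJ)/def2-SVP in the gas phase. Of the two partners, the electronic distortion energy of partner A at B3LYP-D3(BJ)/def2-SVP in the gas phase, 20.3 kcal/mol, is larger than that of partner B, 10.4 kcal/mol. Next comes the same climb across several methods. One set of structures, the saddle point and the minima on both sides as optimised at B3LYP-D3(BJ)/def2-SVP, gives a barrier in electronic energy above the separated molecules in the gas phase of 16.2 kcal/mol at B3LYP-D3(BJ)/def2-SVP, 20.8 kcal/mol at M06-2X/6-31G(d), 17.0 kcal/mol at PBE0-D3(BJ)/def2-SVP, 22.6 kcal/mol at ωB97M-V/def2-TZVP and 19.7 kcal/mol at B3LYP-D3(BJ)/def2-TZVP. The blind forecast of 22.0 kcal/mol for the barrier in electronic energy above the separated molecules at B3LYP-D3(BJ)/def2-TZVP//B3LYP-D3(BJ)/def2-SVP in the gas phase came out 2.3 kcal/mol too high.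

For the step as a whole the calculation arrives at a reaction energy that comes to -62.2 kcal/mol in electronic energy between the separate, relaxed molecules of the two sides at B3LYP-D3(BJ)/def2-TZVP//B3LYP-D3(BJ)/def2-SVP in the gas phase.

Turning to the geometry, the optimised saddle point has N3-C1 measuring 2.26 Å at the transition state. The forecast of 2.28 Å for N3-C1 came out 0.02 Å too long, which counts as a hit. The same structure has N9-C4 measuring 2.18 Å. The forecast of 2.14 Å for N9-C4 came out 0.04 Å too short, which counts as a hit. As a yardstick, the finished ring has N3-C1 measuring 1.38 Å at the product end of the path and N9-C4 measuring 1.36 Å.

The motion across the saddle point comes with a single imaginary frequency of 357i cm-1. Of the stretching of the two forming bonds in the imaginary mode, N3-C1 makes up 23%, and of the stretching of the two forming bonds in the imaginary mode, N9-C4 makes up 77%.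

The last question is how far the bonds have come. Bond orders are Wiberg bond orders in the IAO basis, at B3LYP-D3(BJ)/def2-SVP. The saddle-point structure has N3-C1 with a bond order of 0.23 at the transition state and N9-C4 with a bond order of 0.29. The next bonds to ask about are N8-N9 and C1-C4. The computed structure has N8-N9 with a bond order of 2.19 and C1-C4 with a bond order of 2.44. N3-C1 has covered 19% of the way to its product bond order, and N9-C4 has covered 23% of the way to its product bond order. The two forming bonds have made 21% of their change in bond order on average. The pair of forming bonds shows a synchronicity of 0.92 at the transition state. At the transition state, N9-C4 and N3-C1 are about equally far along. Along the path the bonds change in one stage. As for the position of the saddle point, the blind forecast that the transition state would be central does not hold: the saddle point is early.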